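`C[S@:9](=O)[O:1][CH2:5][CH:7]=[CH2:8]>>C[S@@:9](=O)([CH2:8][CH:7]=[CH2:5])=[O:1]`

`COc1cccc([S@@:9](=O)[O:1][CH2:5][CH:7]=[CH2:8])c1>>COc1cccc([S@:9](=O)([CH2:8][CH:7]=[CH2:5])=[O:1])c1`

The two reactions drawn here belong to one class: read from left to right, each is a [2,3] rearrangement of an allyl sulfinate to an allyl sulfone.

Same in both: the sulfur S9 carries one doubly bonded oxygen, a single-bonded O1 and the group that varies. O1 links S9 to the allyl chain through C5; C5 is bonded to C7, and C7 is double-bonded to the terminal carbon C8. The bond changes are also shared. C8-S9 forms and C5-O1 breaks. In the same step, C7-C5 rises to a double bond, C8-C7 drops to a single bond and O1-S9 rises to a double bond. S9, O1, C5, C7 and C8 are the reacting atoms, and at the transition state they form a ring of five atoms.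

The one change is the group on S9. The methyl member has a methyl group there. The 3-methoxyphenyl member has a benzene ring bonded to S9 through a ring carbon, with its methoxy group two ring bonds from that carbon. Either way, the varied group stands directly on S9, one end of the new C8-S9 bond, and the methoxy group lies further off. Note for later: the products are sulfones with two oxygens on S9, the allyl chain attached through C8, and C5 as the new terminal alkene carbon.

For either member a barrier is the height above the reactant at its lowest located minimum; gaps of 1.0 kcal/mol or less are left uncalled; the level B3LYP-D3(BJ)/def2-SVP and the gas phase hold for every barrier here; both kinds of energy are asked on one set of geometries, optimised at B3LYP-D3(BJ)/def2-SVP, with the harmonic frequencies from there; 298.15 K and 1 atm, ideal gas, are the conditions of the free energies.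

In electronic energy, the methyl member has a barrier of 35.6 kcal/mol and the 3-methoxyphenyl member one of 33.6 kcal/mol; the gap is 2.0 kcal/mol, and the lower barrier is the 3-methoxyphenyl member's.

The barriers in free energy are 35.3 kcal/mol for the methyl member and 34.4 kcal/mol for the 3-methoxyphenyl member; the gap, 0.9 kcal/mol, is too close to call.

Between electronic energy and free energy the two barriers move by -0.3 kcal/mol (the methyl member) and +0.8 kcal/mol (the 3-methoxyphenyl member); the gap, the 3-methoxyphenyl member's barrier less the methyl member's, goes from -2.0 kcal/mol to -0.9 kcal/mol: a move of 1.1 kcal/mol.

For the 97 pairs counted in this class, which 65 reactions make up, a gap moves by 0.7 kcal/mol in the median where a barrier moves by 0.5 kcal/mol (sizes alone), and by 1.4 kcal/mol or less in eight pairs of ten; the order that is called in electronic energy, in 66 pairs, stands in free energy in 44, is turned round in none and is too close to call in 22; the count holds this pair too.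

As for a further pair of this class, the estimate of the gap in free energy is the gap in electronic energy, to within 1.4 kcal/mol in eight cases of ten; a single barrier moves no further here than a gap: 0.5 kcal/mol in the median against 0.7 kcal/mol; none of these numbers says how accurate the harmonic treatment is.

With 1.1 kcal/mol, the move of this pair's gap lies within the 1.4 kcal/mol that eight of ten keep; and the order that is called in electronic energy cannot be called in free energy.

How often such an estimate holds was counted on some computed cases of the class; for further cases it may hold less often.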